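What has to happen to the bonds in `C[S:4]C.O=[N+]([O-])c1cccc([C:5](=[O:9])[O:7][OH:3])c1>>C[S:4](C)=[O:3].O=[N+]([O-])c1cccc([C:5]([OH:9])=[O:7])c1`, and how high is the barrier?

Two bonds have to be made, S4-O3 and H3-O9, and two have to be broken, O3-H3 and O3-O7. Let us read them off the structures, one partner at a time. On the left stands dimethyl sulfide, `C[S:4]C`, in which S4 carries two methyl groups. Beside it stands the peroxy acid `O=C(OO)c1cccc([N+](=O)[O-])c1`. Its benzene ring has six carbon atoms and bears two groups meta to each other: a nitro group and the peroxy acid group. Neither the nitro group nor the ring holds a labelled atom, and both stand unchanged on the right of the arrow.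

Now walk along the peroxy acid group, starting at the ring. C5 is joined to the ring, carries O9 by a double bond and carries O7 by a single bond. O7 is tied to O3, and O3 ends in H3.

Take O3. On the left it has two neighbours, O7 and H3. On the right it has one, S4, as the oxygen of dimethyl sulfoxide, `CS(C)=O`, and sulfur keeps both its methyl groups. So this one atom leaves the peroxy acid and ends on sulfur.

Then take H3. It ends on O9, the atom drawn on the left as the carbonyl oxygen.

That leaves the two oxygens on C5, which trade roles. Once O3 has left, O7 has C5 as its sole neighbour, so O7-C5 rises to a double bond. Once the former H3 sits on O9, that oxygen has two single bonds, so C5-O9 drops to a single bond. The result is the carboxylic acid `O=C(O)c1cccc([N+](=O)[O-])c1`.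

All six changes belong to one step as drawn, with one saddle point between the complex of the partners and the products. The height of that saddle point is what you asked about.

No structure was relaxed in a solvent: each number there rests on single points at the gas-phase geometries and is set against the gas phase; energies are electronic, at B3LYP-D3(BJ)/def2-SVP, the barrier counted from the complex of the two partners; 0.5 kcal/mol or less counts as about the same.

The calculation gives this oxygen transfer a barrier of 11.0 kcal/mol in the gas phase.

In acetonitrile the conductor-like model lowers the barrier by 3.0 kcal/mol and SMD lowers it by 1.9 kcal/mol.

In toluene the conductor-like model lowers the barrier by 1.6 kcal/mol and SMD lowers it by 1.1 kcal/mol.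

Acetonitrile leaves the barrier 1.4 kcal/mol below where toluene leaves it, both in the conductor-like model.

The charges are IAO charges.

The named atoms are S4 of the sulfide and O3, O7, C5, O9 and H3 of the peroxy acid group, and at them S4-O3 and H3-O9 form, O3-H3 and O3-O7 break, O7-C5 rises to a double bond and C5-O9 drops to a single bond.

Signs aside, the named atoms bear 0.61 e more charge at the transition state than at the reactant end of the path.

Of every 100 steps computed alike whose named atoms bear over 0.10 e more charge, signs aside, at the transition state, acetonitrile in the conductor-like model lowers the barrier in 62, leaves it about the same in 21 and raises it in 17: this step is one of the 62 with the lower barrier; in SMD acetonitrile lowers this step's barrier.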